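Here is the reaction, and you start with the bonds it has to make and break: `C1CC1[C:9]#[N+:3][O-:6].C[C:4](F)=[CH2:2]>>C[C@:4]1(F)[C:9](C2CC2)=[N:3][O:6][CH2:2]1`. What has to be made? Two new bonds, C9-C4 and O6-C2. What has to give way? The triple bond C9-N3 becomes a double bond, and C4-C2 drops to a single bond. Notice one thing in the drawing: no two atoms that start out bonded end up apart, and no atom leaves.

Now take the partners one at a time. On the left you have the nitrile oxide `[O-:6][N+:3]#[C:9]C1CC1`. Read it along its chain: a cyclopropyl ring of three carbons sits on C9, C9 is triple-bonded to N3, and N3 is bonded to O6. N3 carries a formal plus charge and O6 a formal minus charge. The other partner is `[CH2:2]=[C:4](C)F`. Its double bond joins C4 to C2; C4 bears a fluorine and a methyl group, and C2 is a methylene end.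

Which end of that double bond goes to which end of the chain? As drawn, C9 bonds to C4, and O6 bonds to C2. Count the atoms: three come from the chain and two from the double bond.

What do you get? The product is `C[C@@:4]1(F)[CH2:2][O:6][N:3]=[C:9]1C1CC1`, a ring of five atoms that runs C4, C9, N3, O6, C2 and back to C4. The formal charges on N3 and O6 are gone in this structure. C4 now holds four different groups: the fluorine, the methyl group, C9 and C2. The product is drawn with a defined configuration at that carbon.

And between the two sides? At the transition state the reacting atoms form a ring of five atoms.

Each number in a solvent rests on single points at the gas-phase geometries, in electronic energy at B3LYP-D3(BJ)/def2-SVP, and is set against the gas phase; the barrier is counted from the complex of the two partners; up to 0.5 kcal/mol counts as about the same. For this step the calculation gives a barrier of 20.1 kcal/mol in the gas phase. The cyclopropyl ring on C9 is drawn intact on both sides. Acetonitrile raises the barrier by 1.1 kcal/mol in the conductor-like model and raises it by 0.9 kcal/mol in SMD. C4 keeps its fluorine and its methyl group on both sides. Toluene raises the barrier by 0.5 kcal/mol in the conductor-like model and raises it by 0.7 kcal/mol in SMD: the first counts as about the same as in the gas phase. Acetonitrile leaves the barrier 0.6 kcal/mol above where toluene leaves it, both in the conductor-like model. Charges are IAO charges. The labelled atoms are C9, N3 and O6 of the nitrile oxide and C4 and C2 of the double bond, and at them C9-C4 and O6-C2 form, C9-N3 goes from triple to double, and C4-C2 drops to a single bond. At the transition state the labelled atoms bear 0.28 e less charge, signs aside, than at the reactant end of the path. Take 100 steps computed alike whose labelled atoms bear over 0.10 e less charge, signs aside, at the transition state: acetonitrile in the conductor-like model lowers the barrier in 31 of them, leaves it about the same in 38 and raises it in 31; this step is among the 31 with the higher barrier; in SMD acetonitrile raises this step's barrier.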